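`C[C:4](C)=[CH:6][NH2:9].C[C:7]#[N:3]`

Let us start with the ring of six atoms in which the bonds change, and walk round it on the board: C4, C6, N9, H9, N3, C7, and back to C4. Four of these atoms come from one molecule, `C[C:4](C)=[CH:6][NH2:9]`, where C4 carries two methyl groups and is drawn with a double bond to C6, C6 is joined to N9, and N9 holds H9. The other two come from `C[C:7]#[N:3]`, where C7 carries a methyl group and a triple bond to N3. The whole change, written out, is `C[C:4](C)=[CH:6][NH2:9].C[C:7]#[N:3]>>[H]/[N:9]=[CH:6]\[C:4](C)(C)/[C:7](C)=[N:3]\[H]`.

Now we read the bonds off the drawing. C4-C7 forms, and it is the link that joins the two molecules. N3-H9 forms, while N9-H9 breaks, so H9 passes from one nitrogen to the other across the ring. The remaining three edges of the ring only shift their order. C4-C6 drops to a single bond. C6-N9 rises to a double bond. C7-N3 goes from the triple bond of the starting molecule to the double bond of the product `[H]/N=C\C(C)(C)/C(C)=N\[H]`.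

That leaves us with things the drawing cannot tell. Where on the path does the transition state lie? Do the bond changes come in one sweep or in separate stages? How high is the climb? We put these on the side of the board and follow the path from the reactant end.

Two conventions before any value appears. On the energies: unless something else is named, an energy here is an electronic energy at B3LYP-D3(BJ)/def2-SVP in the gas phase, and a barrier is counted from the complex of the two partners. On the bonds: the bond orders are of Wiberg's kind, in the IAO basis and the charges are IAO charges.

We begin at the reactant end of the stretch and look at the two gaps across the ring, carbon to carbon and hydrogen to nitrogen, and at the hold of N9 on H9. In the calculation, at 1% of the stretch of the path in which the bonds change the electronic energy at B3LYP-D3(BJ)/def2-SVP in the gas phase is 13.2 kcal/mol above the complex of the two partners, with C4-C7 at 2.60 Å (bond order 0.05), N3-H9 at 2.06 Å (0.04), N9-H9 at 1.03 Å (0.86).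

What do we watch next? The hydrogen, sitting between its two nitrogens, and the distance between the two carbons that are to be joined. We take them at the top of the profile, and so we need its place on the path: the transition state lies at 43% of the stretch of the path in which the bonds change. Looking at the same three contacts there, we find that at 43% of the stretch of the path in which the bonds change the electronic energy at B3LYP-D3(BJ)/def2-SVP in the gas phase is 34.9 kcal/mol above the complex of the two partners, with C4-C7 at 2.21 Å (bond order 0.35), N3-H9 at 1.26 Å (0.49), N9-H9 at 1.33 Å (0.39).

For a sense of where each of these changes has its midpoint, the computed path says that C4-C7 reaches half of its change at 50% of the stretch of the path in which the bonds change, and that N3-H9 reaches half of its change at 42% of that stretch. For the bond that H9 leaves, N9-H9 reaches half of its change at 41% of that stretch.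

On the question of sweeps and stages, along the path the bonds change in one stage. As for the character of the saddle point, judged by how far the bond changes have come, the transition state is central.

That leaves the height of the climb. The path's own top corresponds to a barrier of 34.9 kcal/mol in electronic energy above the complex of the two partners at B3LYP-D3(BJ)/def2-SVP in the gas phase. On the same geometries, the second treatment yields a barrier of 41.6 kcal/mol in electronic energy above the complex of the two partners at ωB97M-V/def2-TZVP//B3LYP-D3(BJ)/def2-SVP in the gas phase.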